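Both reactions use the same partner, `C[S:9][OH:5]`, in which S9 carries a methyl group and O5, and O5 carries the hydrogen that moves. The alkyne is what differs. In `[CH:3]#[C:8]Cc1ccccc1F` the terminal carbon C3 bears its hydrogen, and the internal carbon C8 bears a methylene group linked to a benzene ring with fluorine on the ring carbon beside the point of attachment. In `[CH:3]#[C:8]COC(=O)OC` the alkyne and its methylene group are unchanged, and the methylene carbon carries the methoxycarbonyloxy group through oxygen in place of the 2-fluorophenyl ring. The varied group therefore stands on no reacting atom: it is bonded to the methylene carbon, and that carbon is bonded to C8.

The step as drawn for the 2-fluorophenyl member is `Fc1ccccc1C[C:8]#[CH:3].C[S:9][OH:5]>>C[S@:9](/[CH:3]=[CH:8]/Cc1ccccc1F)=[O:5]`. C3-S9 forms, C8-H5 forms and O5-H5 breaks, while C3 and C8 stay joined, now by a double bond in the drawn product, and O5-S9 goes from a single to a double bond. The methoxycarbonyloxy member undergoes the same changes at the same atoms. Does a group two bonds from C8 touch the barrier? How do the three bonds stand at the transition state, and how evenly do they change?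

The level is ωB97M-V/def2-TZVP//B3LYP-D3(BJ)/def2-SVP in the gas phase, the energies are given in electronic energy and a barrier is counted from the complex of the two partners, unless something else is named. For the pair, from the 2-fluorophenyl member to the methoxycarbonyloxy member the barrier in electronic energy above the complex of the two partners at ωB97M-V/def2-TZVP//B3LYP-D3(BJ)/def2-SVP in the gas phase goes down by 3.8 kcal/mol, from 23.1 kcal/mol to 19.3 kcal/mol.

For the transition states, by bond order is meant the Wiberg bond order in the IAO basis, at B3LYP-D3(BJ)/def2-SVP. The moving hydrogen lies between O5 and C8, and C8 is the reacting atom attached to the methylene carbon. How do the two bonds to this hydrogen compare? At the transition state of the 2-fluorophenyl member, O5-H5 and C8-H5 are about equally far along, and O5-H5 and C8-H5 are about equally far along at the transition state of the methoxycarbonyloxy member. Then comes the bond at the terminal carbon, C3-S9. Here, C3-S9 is further along than C8-H5 at the transition state of the methoxycarbonyloxy member, and at the transition state of the methoxycarbonyloxy member, O5-H5 is less advanced than C3-S9. Across the pair, the two members are about the same in the mean share of their change in bond order that the three forming and breaking bonds have made, the share of its change in bond order that C8-H5 has made, the share of its change in bond order that C3-S9 has made and the share of its change in bond order that O5-H5 has made, all at the transition state.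

How evenly do the bonds change? The synchronicity at the transition state of the 2-fluorophenyl member, 0.92, is larger than that at the transition state of the methoxycarbonyloxy member, 0.85. Where on the path does the saddle point lie? The transition state is early in both members. And where does the step end? The reaction energy in electronic energy between the minima at the two ends of the path at ωB97M-V/def2-TZVP//B3LYP-D3(BJ)/def2-SVP in the gas phase for the methoxycarbonyloxy member, -25.1 kcal/mol, is lower than that for the 2-fluorophenyl member, -24.0 kcal/mol.

One further pair of barriers comes from the method that supplied the geometries. The 2-fluorophenyl member has a 20.6 kcal/mol barrier in electronic energy above the complex of the two partners at B3LYP-D3(BJ)/def2-SVP in the gas phase for the 2-fluorophenyl member. The methoxycarbonyloxy member has a 17.7 kcal/mol barrier in electronic energy above the complex of the two partners at B3LYP-D3(BJ)/def2-SVP in the gas phase for the methoxycarbonyloxy member.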